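The forecaster could see the structures and the bonds that change, but it could see no energy and no computed length. The reaction as drawn is `c1cc(-c2ccc(Cn3c(C(O)=O)[c:6]([C:9](=[CH2:2])C)nc3CCC)cc2)c(cc1)-c1n[nH]nn1.[C:8](C)(C)C>>n1[nH]nnc1-c1ccccc1-c1ccc(Cn2c(CCC)n[c:6]([C:9](C)[CH2:2][C:8](C)(C)C)c2C(=O)O)cc1`. In the labels, C8 is the radical centre of the tert-butyl radical and bears three methyl groups. C2 is the methylene carbon of the alkene in the substrate, C9 is the alkene carbon that bears a methyl group, and C6 is the ring carbon joined to C9. Between the drawn sides, C2-C8 forms and C2-C9 turns into a single bond, and the product carries its radical centre on C9. In kind, the step is an addition of a carbon radical at the methylene carbon of a vinyl arene.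

The forecaster reasoned that the new radical at C9 should be stabilised by its methyl group and the ring. It expected a clearly exothermic step, and it expected an early transition state with a long forming bond. The forecaster thought the tert-butyl radical strongly nucleophilic because of its donating methyl groups. It judged the alkene somewhat electron-poor, and it expected polar charge transfer into the alkene to lower the barrier. Attack at the methylene end should keep repulsion small, but the methyl groups of the radical should cost some repulsion. The forecaster assumed that the carboxylic acid twists the isopropenyl group out of the ring plane, and it reasoned that the radical at C9 should then gain less delocalisation and the barrier should rise a little. The forecaster argued that part of the dispersion attraction between the partners should be lost at the transition state, which should add to the barrier. The forecaster concluded that C2-C8 should be slightly long at the saddle point because of the nature of this radical.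

The source of the structures and energies is OrbMol v2, which is a neural network potential. Throughout, counting starts at the complex of both partners, in gas-phase electronic energy. The step comes with a -31.0 kcal/mol reaction energy from one end of the path to the other. The climb to the transition state is a barrier of 2.4 kcal/mol. The blind guess of 7.0 kcal/mol for the barrier proved 4.6 kcal/mol too high. The barrier counts from a single arrangement and conformer of the partners, and a lower one may exist.

The alkene bond shows C2-C9 at 1.33 Å at the reactant end, a C2-C9 distance of 1.36 Å at the transition state and a C2-C9 distance of 1.50 Å at the path's end. Next to it, the link between the alkene carbon and the ring shows C9-C6 measuring 1.48 Å at the reactant end of the path, a C9-C6 distance of 1.46 Å in the transition structure and a C9-C6 distance of 1.41 Å at the path's product end. The new bond shows C2-C8 at 1.55 Å at the path's product end and a C2-C8 distance of 2.36 Å at the transition state. The forecast of 2.32 Å for C2-C8 was 0.04 Å too short. The potential was fitted to ωB97M-V/def2-TZVPD.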